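A: The forecaster saw the structures, the bonds that change, the level and the medium, and it saw no number of the calculation. This was the reaction in front of it: `FC(c1cc(cc([c:4]1[O-:3])Br)/C=C1/C(=O)N(CC(CC)CC)C(S1)=O)(F)F.C[CH2:6][Br:2]>>CCC(CC)CN1C(S/C(=C\c2cc(Br)[c:4](c(C(F)(F)F)c2)[O:3][CH2:6]C)C1=O)=O.[Br-:2]`.

B: What kind of step is that?

A: The drawing shows a halide displacement at carbon by an aryloxide.

B: Read me the drawing.

A: O3-C6 forms and C6-Br2 breaks. O3 bears the formal negative charge and sits on C4 of a benzene ring. The two ring positions next to C4 carry a bromine and a trifluoromethyl group. The position opposite C4 carries a methine carbon, double-bonded to a five-membered ring with sulfur, nitrogen and two carbonyl groups. C6 is the methylene carbon of the bromoethane.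

B: How did the forecaster get from that to a barrier?

A: The forecaster reasoned that O3 would be a poor nucleophile for an anion. It thought the two ortho groups would drain charge from the oxygen. It also thought conjugation through the ring would carry charge into the carbonyl groups. The forecaster argued that gathering charge back onto O3 would cost energy and raise the barrier above that of a simple alkoxide. It expected the methyl group on C6 to add a small penalty. Bromide should leave readily, the forecaster reasoned, but with little driving force.

B: And the two lengths?

A: The forecaster judged that a weak nucleophile should give a fairly late transition state. It expected C6-Br2 to be stretched there and O3-C6 to be a long contact.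

B: What stands behind the numbers?

A: Gas-phase free energy (298 K, 1 atm, Grimme's treatment of low modes) is meant, measured from the complex of the two partners, save where noted. OrbMol v2 (a neural network potential) provided the energies and coordinates.

B: How high is the step?

A: The calculation arrives at a barrier of 24.5 kcal/mol. The blind guess of 20.5 kcal/mol for the barrier lay 4.0 kcal/mol too low. The barrier is that of a single initial conformer.

B: How far have the two bonds changed at the transition state?

A: Charges and Wiberg bond orders are from GFN2-xTB. The saddle point has an O3-C6 bond order of 0.38 in the transition state beside a C6-Br2 bond order of 0.42. The ring carbon C4 holds its oxygen with a C4-O3 bond order of 1.35.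

B: What angle do the three reacting atoms make?

A: The computed structure shows O3-C6-Br2 at 167° at the transition state.

B: Which way has charge moved?

A: The substrate has given up charge at the saddle point, and the bromoethane has taken up charge at the saddle point.

B: Now the breaking bond in angstroms.

A: The computed structures give C6-Br2 of length 1.97 Å at the reactant end of the path and C6-Br2 at 2.61 Å in the transition state. The forecast of 2.35 Å for C6-Br2 ended up 0.26 Å too short.

B: And the new bond?

A: The product has O3-C6 of length 1.47 Å at the product end, and the saddle point has O3-C6 measuring 1.93 Å at the transition state. The guess of 2.02 Å for O3-C6 was 0.09 Å too long. The potential imitates ωB97M-V with def2-TZVPD.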